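The ring in which the bonds change can be read from the step itself: `Cl[C:7]([CH:1]=[CH2:8])=[CH2:9].FC[CH:6]=[O:4]>>FC[C@@H:6]1[CH2:9][C:7](Cl)=[CH:1][CH2:8][O:4]1`. At the saddle point the reacting atoms C9, C7, C1, C8, O4 and C6 form a ring of six atoms, and the transition state is exo. The step drawn here, read from left to right, is a hetero-Diels-Alder reaction of a diene with a heterodienophile.

Which bonds change in that ring? The diene `[CH2:8]=[CH:1][C:7](=[CH2:9])Cl` offers its two ends, C9 and C8, and the aldehyde `[O:4]=[CH:6]CF` offers C6 and O4. C9-C6 forms, and C8-O4 forms. C7-C1 rises to a double bond. C9-C7 drops to a single bond, and C1-C8 drops to a single bond. C6-O4 drops to a single bond as well. The chlorine stays on C7 and the fluoromethyl group stays on C6, as the product `FC[C@@H]1CC(Cl)=CCO1` shows.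

Where do the structures of the step come from? The saddle point and the minima on both sides were optimised at B3LYP-D3(BJ)/def2-SVP, and every other level named here is a single point on those structures. The energies remain open: how high is the barrier, what is the reaction energy, and how far do these numbers differ from level to level?

How high is the barrier at the level of the geometry? Here the level is B3LYP-D3(BJ)/def2-SVP in the gas phase, energies are told in electronic energy and a barrier is measured from the separated molecules, save where something else is named. For this step the calculation finds a 17.0 kcal/mol barrier at B3LYP-D3(BJ)/def2-SVP in the gas phase, in electronic energy, above the separated molecules.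

And what separates the two ends of the step? Here the step comes with a reaction energy of -31.0 kcal/mol at B3LYP-D3(BJ)/def2-SVP in the gas phase, in electronic energy, between the separate, relaxed molecules of the two sides.

What does B3LYP/6-31G(d) make of the same structures? This single point yields a 22.2 kcal/mol barrier at B3LYP/6-31G(d)//B3LYP-D3(BJ)/def2-SVP in the gas phase, in electronic energy, above the separated molecules. Its counterpart for the whole step is a reaction energy of -26.3 kcal/mol at B3LYP/6-31G(d)//B3LYP-D3(BJ)/def2-SVP in the gas phase, in electronic energy, between the separate, relaxed molecules of the two sides. Set against B3LYP-D3(BJ)/def2-SVP, B3LYP/6-31G(d)//B3LYP-D3(BJ)/def2-SVP raises the barrier, counted from the separated molecules, by 5.2 kcal/mol; both barriers are in electronic energy in the gas phase.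

Now the basis set stays and the functional changes: what does M06-2X/6-31G(d) give? The calculation arrives at an 18.9 kcal/mol barrier at M06-2X/6-31G(d)//B3LYP-D3(BJ)/def2-SVP in the gas phase, in electronic energy, above the separated molecules. For the whole step it has a reaction energy of -37.8 kcal/mol at M06-2X/6-31G(d)//B3LYP-D3(BJ)/def2-SVP in the gas phase, in electronic energy, between the separate, relaxed molecules of the two sides. Set against B3LYP-D3(BJ)/def2-SVP, M06-2X/6-31G(d)//B3LYP-D3(BJ)/def2-SVP raises the barrier, counted from the separated molecules, by 1.9 kcal/mol; both barriers are in electronic energy in the gas phase.

Next the functional stays and the basis set changes. What does M06-2X/def2-TZVP give for the step? This single point comes to a 22.8 kcal/mol barrier at M06-2X/def2-TZVP//B3LYP-D3(BJ)/def2-SVP in the gas phase, in electronic energy, above the separated molecules. Beside it stands a reaction energy of -31.7 kcal/mol at M06-2X/def2-TZVP//B3LYP-D3(BJ)/def2-SVP in the gas phase, in electronic energy, between the separate, relaxed molecules of the two sides. Set against B3LYP-D3(BJ)/def2-SVP, M06-2X/def2-TZVP//B3LYP-D3(BJ)/def2-SVP raises the barrier, counted from the separated molecules, by 5.8 kcal/mol; both barriers are in electronic energy in the gas phase.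

One level remains, with the same basis set and another functional: what does ωB97X-D/def2-TZVP give? Here the step has a 23.9 kcal/mol barrier at ωB97X-D/def2-TZVP//B3LYP-D3(BJ)/def2-SVP in the gas phase, in electronic energy, above the separated molecules. Its two ends are separated by a reaction energy of -29.8 kcal/mol at ωB97X-D/def2-TZVP//B3LYP-D3(BJ)/def2-SVP in the gas phase, in electronic energy, between the separate, relaxed molecules of the two sides. Set against B3LYP-D3(BJ)/def2-SVP, ωB97X-D/def2-TZVP//B3LYP-D3(BJ)/def2-SVP raises the barrier, counted from the separated molecules, by 6.9 kcal/mol; both barriers are in electronic energy in the gas phase.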